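Where between reactant and product does the saddle point of this step lie? Let us put the whole thing on the board: `N#Cc1ccc(C[N+:2]([B-:7](F)(F)[CH2:3][CH:6]=[CH2:4])=[CH2:5])cc1>>N#Cc1ccc(C[N:2]([B:7](F)F)[CH2:5][CH2:4][CH:6]=[CH2:3])cc1`. The step drawn here, read from left to right, is a transfer of the allyl group from boron to the imine carbon within the adduct of an allylborane with an imine, over a ring of six, giving an aminoborane.

We start on the left and read off what is bonded to what. B7 carries two fluorines and a formal minus charge, N2 carries a formal plus charge, and the two atoms are joined to each other. N2 also holds a benzyl group with a cyano group on its ring, and it is double-bonded to the methylene carbon C5. From B7 hangs the allyl chain: C3, then C6, then the terminal methylene C4. Now we compare with the right side. C4-C5 forms and C3-B7 breaks. C4-C6 drops to a single bond, C6-C3 rises to a double bond, and N2-C5 drops to a single bond. Walking round from B7 through N2, C5, C4 and C6 to C3, we come back to B7 after six atoms.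

We need one convention on the board before we go on: by bond order is meant the Wiberg bond order in the IAO basis, by charge the IAO charge, at B3LYP-D3(BJ)/def2-SVP. How long are the two bonds at the saddle point? The optimised structure has 2.10 Å for C4-C5 and 1.80 Å for C3-B7 at the transition state. For scale, we write down a C3-B7 distance of 1.64 Å at the reactant end of the path and a C4-C5 distance of 1.54 Å at the product end of the path.

How far has each bond come? The calculation finds a C4-C5 bond order of 0.44 at the transition state and a C3-B7 bond order of 0.60. C4-C5 stands at 41% of its change in bond order, and C3-B7 stands at 28% of its change in bond order. The two forming and breaking bonds have made 35% of their change in bond order on average.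

What about the bonds around them? At the saddle point we read an N2-C5 bond order of 1.41, a C4-C6 bond order of 1.48 and a C6-C3 bond order of 1.30. The link between boron and nitrogen is drawn single on both sides, and there it shows a B7-N2 bond order of 0.86.

As C4 closes on C5, does C5 take on charge or give it up? We set -0.05 e on C5 at the reactant end of the path beside -0.09 e on C5 at the transition state.

The ring of six at the transition state is a chair. So where does it lie between the two ends? This is an early transition state, and the path has a single stage.

How high is the climb to it? We fix our terms: here the level is ωB97X-D/def2-TZVP//B3LYP-D3(BJ)/def2-SVP in the gas phase, energies are told in free energy (low modes after Grimme, 1 atm) and a barrier is measured from the reactant at its lowest located minimum, save where something else is named. The climb comes out as a barrier of 8.3 kcal/mol at ωB97X-D/def2-TZVP//B3LYP-D3(BJ)/def2-SVP in the gas phase, in free energy (low modes after Grimme, 1 atm), above the reactant at its lowest located minimum.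

And where does the step end, at `C=CCCN(Cc1ccc(C#N)cc1)B(F)F`? The calculation closes the step with a reaction energy of -27.1 kcal/mol at ωB97X-D/def2-TZVP//B3LYP-D3(BJ)/def2-SVP in the gas phase, in free energy (low modes after Grimme, 1 atm), between the reactant and the product, each at its lowest located minimum.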